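The forecaster saw two drawn structures, the list of bonds that change, and the level and medium; it saw no geometry, no energy and no bond order from the calculation. In what follows, partner A is `CC[C:1](=[N+:9]=[N-:7])C(=O)OC`, which bears C1, N7 and N9, and partner B is `C[C:3]#[C:4]Br`, which bears C3 and C4. As drawn, the diazo unit C1, N9, N7 adds across the triple bond of the bromoalkyne. C1-C4 forms and N7-C3 forms, so a five-membered ring closes in the product `CC[C@@:1]1(C(=O)OC)[N:9]=[N:7][C:3](C)=[C:4]1Br`. C1 carries an ethyl group and a methyl ester group, C4 carries the bromine, and C3 carries a methyl group. The reacting atoms form a ring of five atoms at the saddle point, and the path treated is the one with the ester carbonyl group s-trans to the C1-N9 double bond.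

From these structures alone the forecaster reasoned toward four quantities. It reasoned that the ester group pulls electron density from the dipole and stabilises it. The forecaster judged a plain alkyne to be a poorer reaction partner than a conjugated alkene, so it expected a moderate barrier from the preformed complex. On the geometry, the forecaster thought that the ester-bearing C1 and the bromine-polarised C4 would pair up first. The carbon-carbon contact was therefore expected to be the tighter of the two, and the nitrogen-carbon contact was expected to lag at a greater distance. The forecaster assumed that the ring closure would release a fair amount of energy while the new bonds would be partly made at the saddle point, so it guessed a central transition state.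

The calculation begins with the geometry. The optimised saddle point has a single imaginary frequency of 432i cm-1, and it shows C1-C4 measuring 2.29 Å at the transition state. For this contact, the forecast of 2.22 Å for C1-C4 is 0.07 Å shorter than the calculated value and counts as a hit. The other new contact appears with N7-C3 measuring 2.28 Å. The forecast of 2.45 Å for N7-C3 is 0.17 Å longer than the calculated value. For reference, the ring once closed has C1-C4 measuring 1.50 Å at the product end of the path and N7-C3 measuring 1.43 Å.

Next comes the question of the height of the saddle point. A convention is needed for the energies: the level is ωB97M-V/def2-TZVP//B3LYP-D3(BJ)/def2-SVP in the gas phase and the energies are given in electronic energy, unless something else is named; a barrier is counted from the complex of the two partners. A decomposition is available from the separated molecules: the 17.3 kcal/mol of electronic energy to distort partner A, the 13.1 kcal/mol of electronic energy to distort partner B and the electronic interaction energy of -16.9 kcal/mol between them add up to the barrier of 13.5 kcal/mol in electronic energy above the separated molecules at B3LYP-D3(BJ)/def2-SVP in the gas phase. Between the two ends of the path, the calculation finds a reaction energy in electronic energy between the minima at the two ends of the path at ωB97M-V/def2-TZVP//B3LYP-D3(BJ)/def2-SVP in the gas phase that comes to -48.9 kcal/mol. Counted from the complex, the climb comes out as a barrier of 22.6 kcal/mol in electronic energy above the complex of the two partners at ωB97M-V/def2-TZVP//B3LYP-D3(BJ)/def2-SVP in the gas phase. Set against this value, the blind forecast of 18.0 kcal/mol for the barrier in electronic energy above the complex of the two partners at ωB97M-V/def2-TZVP//B3LYP-D3(BJ)/def2-SVP in the gas phase lies 4.6 kcal/mol under the calculated value.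

What remains is how far the bonding has come at the saddle point. Here by bond order is meant the Wiberg bond order in the IAO basis, by charge the IAO charge, at B3LYP-D3(BJ)/def2-SVP. The two new contacts can be set side by side: the bond order of C1-C4 at the transition state, 0.27, and that of N7-C3, 0.26, are about the same. The bonds of the dipole and of the alkyne that change their computed order show a C1-N9 bond order of 1.25 at the transition state, an N9-N7 bond order of 2.30 (though this bond is drawn double in both reactant and product) and a C4-C3 bond order of 2.47. Expressed as progress, C1-C4 has made 28% of its change in bond order, and N7-C3 has made 24% of its change in bond order. The two forming bonds have made 26% of their change in bond order on average. Along the path the bonds change in one stage. As to the position of the saddle point on the path, the blind forecast that the transition state would be central does not hold: the transition state is early.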